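In `CC[C:6](/[CH:4]=[N:1]/c1ccc(Br)cc1)=[N+:8]=[N-:5]>>CC[c:6]1[cH:4][n:1](-c2ccc(Br)cc2)[n:5][n:8]1`, N1-N5 has to be made, no connection has to be broken, and the orders of N1-C4 and C4-C6 have to change. As drawn, from left to right, this step is a ring closure of an alpha-diazoimine to a 1,2,3-triazole. The reactant is an open chain. C6 carries the ethyl group and the diazo unit, in which N8 is the central atom and N5 the terminal one; N8 bears the formal positive charge and N5 the formal negative charge. C6 is also bonded to C4, a carbon with one hydrogen, and C4 is joined by a double bond to the imine nitrogen N1. N1 carries a phenyl ring with bromine para to N1. N1 and N5 stand at the two ends of the five-atom chain N1, C4, C6, N8, N5, so the new bond closes a ring. In the product, N1-N5 closes a five-membered ring of three nitrogens and two carbons, and the formal charges of the diazo unit are gone. N1-C4 drops to a single bond, and C4-C6 gains double-bond character. N1 now bears the bromophenyl group and two ring neighbours, C4 its hydrogen and C6 its ethyl group, while N5 and N8 carry no substituent. The class here is one where one molecule passes through the saddle point; the barriers stand above the minimum at the reactant end of the path, and B3LYP-D3(BJ)/def2-SVP, gas phase, supplied energies, geometries and harmonic frequencies. Zero-point energy is what a molecule's vibrations keep at absolute zero; a barrier takes in its change from starting point to saddle point. With zero-point energy the barrier of this step reads 6.7 kcal/mol, in electronic energy 7.0 kcal/mol: they differ by the correction, -0.3 kcal/mol. -0.2 kcal/mol is the median correction over 39 of the class's steps, and -0.3 kcal/mol to -0.1 kcal/mol holds four in five of them; the step told here lies at the lower end of that range. With 0.2 kcal/mol taken off, the electronic barrier met the barrier with zero-point energy within 0.1 kcal/mol in at least four of five counted steps; the same serves for a further step of the class. 7.0 kcal/mol less 0.2 kcal/mol leaves 6.8 kcal/mol; computed: 6.7 kcal/mol; the gap, 0.1 kcal/mol, lies inside the margin.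

How often such an estimate holds was counted on some computed cases of the class; for further cases it may hold less often.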